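How does this molecule give up ethane, and how high is the climb?

Begin with the groups as drawn. In `C[CH2:6][CH2:5][N:7](N)[CH:8](N)N`, C8 carries two amino groups and the hydrogen H8, and it is bonded to N7. N7 carries an amino group of its own and the methylene C5. C5 is bonded to a second methylene, C6, and C6 bears the terminal methyl group. The whole reaction is `C[CH2:6][CH2:5][N:7](N)[CH:8](N)N>>N[N+:7]([C-:8](N)N)=[CH2:5].C[CH3:6]`. Read across the arrow, C6-H8 forms, while C8-H8 and C5-C6 break, so H8 moves from C8 onto C6 and a two-carbon fragment leaves as ethane. On the right, N7 bears a formal positive charge and C8 a formal negative charge.

The forecaster judged that right-hand side unattractive, and it reasoned that the reaction would be strongly uphill. From there the forecaster concluded that the transition state should sit late. It expected C5-C6 to change before C6-H8, with the ethyl fragment picking up H8 only once the carbon-carbon bond was largely gone. The forecaster concluded that the path would run in two stages. It also reasoned its way to a figure for the barrier from that uphill product side.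

Now let the calculation answer, one question at a time. Let us keep the conventions straight: barriers are counted from the minimum at the reactant end of the path; unless something else is named they are given in electronic energy, in the gas phase, at B3LYP-D3(BJ)/def2-SVP. Bond orders are Wiberg bond orders in the IAO basis and charges are IAO charges. At each stop along the path we read the bonds by their labels: C6-H8, C8-H8 and C5-C6.

Keep an eye on C5-C6 and C6-H8: at 27% of the stretch of the path in which the bonds change the electronic energy at B3LYP-D3(BJ)/def2-SVP in the gas phase is 57.9 kcal/mol above the minimum at the reactant end of the path, with C6-H8 at 1.98 Å (bond order 0.05), C8-H8 at 1.10 Å (0.87), C5-C6 at 2.30 Å (0.75).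

Where does the transition state lie? The transition state lies at 66% of the stretch of the path in which the bonds change. The blind forecast that the transition state would be late does not hold: judged by how far the bond changes have come, the transition state is central.

How high is it? The calculation gives a 78.4 kcal/mol barrier in electronic energy above the minimum at the reactant end of the path at B3LYP-D3(BJ)/def2-SVP in the gas phase. Beside it stands an 86.8 kcal/mol barrier in electronic energy above the minimum at the reactant end of the path at ωB97M-V/def2-TZVP//B3LYP-D3(BJ)/def2-SVP in the gas phase. On the height, the blind forecast of 68.0 kcal/mol for the barrier in electronic energy above the minimum at the reactant end of the path at B3LYP-D3(BJ)/def2-SVP in the gas phase was 10.4 kcal/mol too low.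

As to the sequence, the blind forecast that C5-C6 would change before C6-H8 along the path has the numbers leaning its way: they put C5-C6 ahead, though not by enough on every measure for a firm call. The forecast that the path would run in two stages does not hold: the path runs in one stage.

Now look at C8-H8 and C6-H8 once more: at 98% of the stretch of the path in which the bonds change the electronic energy at B3LYP-D3(BJ)/def2-SVP in the gas phase is 55.5 kcal/mol above the minimum at the reactant end of the path, with C6-H8 at 1.10 Å (bond order 0.90), C8-H8 at 1.84 Å (0.06), C5-C6 at 2.84 Å (0.03). The point at 98% of that stretch is not the path's end: its energy stands 20.0 kcal/mol above the minimum at the product end of the path. The step has a 35.5 kcal/mol reaction energy in electronic energy between the minima at the two ends of the path at B3LYP-D3(BJ)/def2-SVP in the gas phase.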